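How high is the barrier this ring must climb to leave its chair? We turn to the drawing: `Clc1c[c:2]([C@:7]2([CH2:6][CH2:1][C@H:4]([N:9]3CCCCC3)[CH2:8][CH2:5]2)[CH2:3]N)ccc1`. C7 carries the aminomethyl carbon C3 and the chlorophenyl ring through C2, and C4 carries the piperidine ring through N9. The moving part is the ring C7-C6-C1-C4-C8-C5. No bond forms or breaks: this is a cyclohexane ring moving out of its chair. We let a calculation walk that motion atom by atom. Behind both geometries and energies stands a neural network potential named OrbMol v2. In the chair, C3 on C7 is equatorial, C2 on C7 is axial and N9 on C4 is axial. The path starts from this chair, which need not be the lower one. The ring starts as a chair and finishes as a twist-boat.

The forecaster, holding only the drawing and the motion, read the start as an already strained chair, with the aryl group on C7 and N9 on C4 both axial on opposite faces, each pressing on the axial hydrogens of its own face. The forecaster judged that the quaternary C7 had no small hydrogen to move aside, and that the aryl ring could soften its contacts by turning while the piperidine still paid a real penalty. Twisting seemed to send both axial groups into roomier, roughly sideways positions, which pointed to a cheaper departure than in the bare ring. A weak hydrogen bond from the amine on C3 to N9 across a boat-like ring looked possible, and the forecaster counted only part of it, the geometry being strained. For the crossing, the forecaster pictured a half-chair-like shape with eclipsed torsions, costlier near C7, while the strained start lifted the reference energy. Those effects seemed roughly to cancel, and the forecast put the barrier slightly below that of the plain ring, with the end somewhat above the start.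

We now set the calculation beside that forecast. The zero is the starting minimum, in gas-phase electronic energy, if nothing else is said. We find a 12.5 kcal/mol barrier in electronic energy and a barrier of 13.1 kcal/mol in free energy at 298 K, low modes after Grimme. The path was traced from one starting conformer. The guess for the barrier in electronic energy, 9.5 kcal/mol, came out 3.0 kcal/mol too low. The step ends 4.9 kcal/mol above its start in electronic energy. The free energy of the step at 298 K comes to 5.0 kcal/mol. The guess of 3.0 kcal/mol for end minus start in electronic energy turned out 1.9 kcal/mol too low. We also read a barrier of 7.6 kcal/mol in electronic energy for the way back. The potential approximates ωB97M-V with def2-TZVPD. The ring's puckering amplitude is 0.60 Å in the chair, 0.59 Å at the transition state and 0.80 Å in the twist-boat. Other ways out of this chair, and the other chair, were not computed.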